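The question is how high the barrier of the step `C[C:2]([CH3:5])=[C:3](C)[C:9](C(F)F)=[O:7]>>C[C:2](=[CH2:5])/[C:3](C)=[C:9](/C(F)F)[OH:7]` stands and what its transition state looks like. The forecaster could see the two structures and the bonds that change, and the numbers of the calculation stayed hidden from it. In the reactant, C2 carries two methyl groups, one of them C5, and is doubly bonded to C3. C3 carries a third methyl group and is joined to C9, which bears the difluoromethyl group and the carbonyl oxygen O7. As drawn, H5 moves from C5 to O7: H5-C5 breaks and H5-O7 forms. C5-C2 rises to a double bond, C2-C3 drops to a single bond, C3-C9 rises to a double bond, and C9-O7 drops to a single bond. The step drawn here, read from left to right, is a [1,5] sigmatropic shift of hydrogen from a methyl group, cis to the carbonyl group, to the oxygen of an enone or enal, giving a dienol.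

The forecaster reasoned that the migrating hydrogen must cross the gap between a carbon and an oxygen. That crossing was thought to be the intrinsic cost of the step. It expected the difluoromethyl group on C9 to lower the basicity of O7. A poorer acceptor of the hydrogen should raise the barrier somewhat. The forecaster judged the dienol to lie above the ketone in energy. It reasoned that trading the strong carbon-oxygen double bond for a weaker carbon-carbon double bond and a hydroxyl group would cost energy. It concluded that a product lying uphill would push the transition state toward the product side and make it late. The hydrogen should then stand further from C5 than in a symmetric transfer and fairly close to O7.

Now the energy. For what follows, unless something else is named, an energy here is an electronic energy at ωB97M-V/def2-TZVP on geometries from B3LYP-D3(BJ)/def2-SVP in the gas phase and a barrier is counted from the reactant at its lowest located minimum. The calculation locates a saddle point with a single imaginary frequency of 1746i cm-1. The climb to it comes out as a barrier of 29.0 kcal/mol at ωB97M-V/def2-TZVP//B3LYP-D3(BJ)/def2-SVP in the gas phase, in electronic energy, above the reactant at its lowest located minimum. The blind forecast of 40.0 kcal/mol for the barrier in electronic energy above the reactant at its lowest located minimum at ωB97M-V/def2-TZVP//B3LYP-D3(BJ)/def2-SVP in the gas phase turned out 11.0 kcal/mol too high. The computed energies also include a reaction energy of 8.0 kcal/mol at ωB97M-V/def2-TZVP//B3LYP-D3(BJ)/def2-SVP in the gas phase, in electronic energy, between the reactant and the product, each at its lowest located minimum. Along the path the bonds change in one stage.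

Next comes the geometry of the transfer. The carbon side starts with H5-C5 measuring 1.10 Å at the reactant end of the path and arrives at H5-C5 measuring 1.38 Å at the transition state. The forecast of 1.40 Å for H5-C5 turned out 0.02 Å too long, which counts as a hit. On the oxygen side the path passes through H5-O7 measuring 1.24 Å and ends with H5-O7 measuring 0.97 Å at the product end of the path. The blind forecast of 1.25 Å for H5-O7 at the transition state turned out 0.01 Å too long, which counts as a hit.

What remains is the electronic look of the saddle point. For this part, the charges are IAO charges and the bond orders are of Wiberg's kind, in the IAO basis, at B3LYP-D3(BJ)/def2-SVP. The migrating atom starts as H5 with a charge of 0.16 e at the reactant end of the path and reaches H5 with a charge of 0.27 e at the transition state. The carbon it leaves has C5 with a charge of -0.39 e at the reactant end of the path and then C5 with a charge of -0.45 e at the transition state. The chain of heavy atoms shows C5-C2 with a bond order of 1.38, C2-C3 with a bond order of 1.32 and C3-C9 with a bond order of 1.39. The oxygen end of that chain has C9-O7 with a bond order of 1.38. The two bonds to the hydrogen show H5-C5 with a bond order of 0.43 and H5-O7 with a bond order of 0.42. Measured against the two ends of the path, H5-C5 has made 56% of its change in bond order, and H5-O7 has made 51% of its change in bond order. The two forming and breaking bonds have made 53% of their change in bond order on average. The blind forecast that the transition state would be late does not hold: this is a central transition state.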